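Question: for the step `[H]/N=[CH:7]\[O:9][CH:2](CC)[NH:1]O>>CC[CH:2]=[O:9].[H]/N=[CH:7]\[NH:1]O`, how high is the barrier, how long are the changing bonds at the saddle point, and where on the path does that saddle point lie?

The forecaster could see the drawn structures, the list of changing bonds, the level and the medium; it could see no energy, no length and no bond order from the calculation. The structures show this much. In the reactant `[H]/N=[CH:7]\[O:9][CH:2](CC)[NH:1]O` the carbon C2 carries an ethyl group, the hydroxylamino nitrogen N1 and the oxygen O9, and O9 is joined to the carbon C7, which is doubly bonded to an imine nitrogen. The products are `CC[CH:2]=[O:9]` and `[H]/N=[CH:7]\[NH:1]O`. N1-C7 forms. O9-C7 breaks, and C2-N1 breaks. C2-O9 rises to a double bond. The reacting atoms N1, C2, O9 and C7 form a ring of four atoms at the transition state.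

From these structures the forecaster reasoned that N1 would pass from C2 to C7 in one motion of this ring. It thought that the lone pair on N1 could add readily to C7, and that the hydroxyl group on N1 would not block the approach. The forecaster argued that a lone pair on O9 would push toward the carbonyl group as the bond from C2 to N1 stretched. It expected a clear driving force from the new carbonyl group and the delocalised product. The forecaster judged that poor overlap within the four-centre ring should nevertheless keep the barrier high. It inferred that a reaction running downhill should not have a late transition state. The forecaster pictured N1 roughly midway between its old and its new partner, so that the old bond would be stretched beyond a single bond and the new one would still be longer than a full bond. On the position of the saddle point it guessed central.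

Now the geometry from the calculation. The bond that N1 makes to its new partner ends as an N1-C7 distance of 1.38 Å at the product end of the path, and the optimised saddle point has an N1-C7 distance of 1.76 Å at the transition state. The forecast of 1.80 Å for N1-C7 came out 0.04 Å too long, which counts as a hit. The bond that N1 gives up starts as a C2-N1 distance of 1.45 Å at the reactant end of the path, and at the top of the path the structure shows a C2-N1 distance of 1.52 Å at the transition state. For this second length, the forecast of 1.95 Å for C2-N1 came out 0.43 Å too long. The remaining breaking bond goes from an O9-C7 distance of 1.36 Å at the reactant end of the path to an O9-C7 distance of 1.91 Å at the transition state.

How far each bond has come is a matter of bond orders, and a convention is needed: by bond order is meant the Wiberg bond order in the IAO basis, by charge the IAO charge, at B3LYP-D3(BJ)/def2-SVP. Bond by bond, N1-C7 has covered 50% of the way to its product bond order at the transition state, and O9-C7 has covered 62% of the way to its product bond order. For the bond to C2, C2-N1 has covered 15% of the way to its product bond order. Along the path C2-N1 lags behind N1-C7, and along the path O9-C7 changes before C2-N1. On average the three forming and breaking bonds stand at 42% of their change in bond order at the transition state. Regarding the place of the saddle point on the path, the blind forecast that the transition state would be central holds: this is a central transition state.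

The energy remains. Unless something else is named, an energy here is an electronic energy at ωB97M-V/def2-TZVP on geometries from B3LYP-D3(BJ)/def2-SVP in the gas phase, and a barrier is counted from the minimum at the reactant end of the path. The two ends of the path are separated by a reaction energy in electronic energy between the minima at the two ends of the path at ωB97M-V/def2-TZVP//B3LYP-D3(BJ)/def2-SVP in the gas phase that comes to 6.8 kcal/mol. At this level the step runs uphill between these minima, so the forecaster's guess of a clear driving force does not hold. The climb to the four-membered saddle point is found as a barrier in electronic energy above the minimum at the reactant end of the path at ωB97M-V/def2-TZVP//B3LYP-D3(BJ)/def2-SVP in the gas phase that comes to 53.1 kcal/mol. Against this value, the blind forecast of 38.0 kcal/mol for the barrier in electronic energy above the minimum at the reactant end of the path at ωB97M-V/def2-TZVP//B3LYP-D3(BJ)/def2-SVP in the gas phase came out 15.1 kcal/mol too low.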